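`[Pd:4]<-1([Br:2])(<-[P:1](C(C)(C)C)(C)C(C)(C)C)([c:5]2cccc3c2cc([nH]c3=O)-c2ccc(cc2)C(F)(F)F)<-[CH2:6]=[CH:3]1C(OC)=O`

Methyl acrylate sits side-on on Pd4 through C6 and C3, and the same metal holds an isoquinolone ring through C5, with a trifluoromethylphenyl group on that ring: `[Pd:4]<-1([Br:2])(<-[P:1](C(C)(C)C)(C)C(C)(C)C)([c:5]2cccc3c2cc([nH]c3=O)-c2ccc(cc2)C(F)(F)F)<-[CH2:6]=[CH:3]1C(OC)=O>>[Pd:4]1(<-[P:1](C(C)(C)C)(C(C)(C)C)C)(<-[c:5]2(cccc3c2cc(-c2ccc(cc2)C(F)(F)F)[nH]c3=O)[CH2:6][C@H:3]1C(=O)OC)[Br:2]`. A neural network potential named OrbMol v2 produced energies and structures. The ligands of Pd4 at the start include di-tert-butylmethylphosphine and bromide. What happens here is the shift of an aryl carbon from palladium to a bound alkene. In the drawing C5-C6 forms while Pd4-C6 breaks and Pd4-C5 loosens. In the final form C6 links C5 to C3, and C3 keeps the ester and its bond to Pd4. C5 stays on Pd4 at the end in a looser hold, drawn as an arrow. On Pd4, C5 lies opposite Br2 at the start and C3 opposite P1 at the end; rearranged forms were left out. At the start the alkene already lies in the plane of the other ligands, and the cost of turning it from an upright form is not counted.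

The forecaster had the drawing, the kind of step, the method and a note on the starting form, but no number. The forecaster reasoned that bromide, a weak partner opposite C5, left the aryl bond short and fairly strong, and that the alkene already stood ready beside C5. It judged the electron-poor acrylate a good target, with the aryl group attacking the unsubstituted end C6 and the metal settling on C3, where the carbonyl aided the new metal-carbon bond. The phosphine, opposite the alkene, was thought to crowd the metal and push the aryl group toward the alkene, while its strong donation was taken to firm up the hold on C3 (probably a mistake, as a strong donor normally weakens the bond opposite it). Against this it weighed the neutral bromide complex, less electrophilic than a cationic one and offering a less activated alkene, and it settled on a moderate barrier. It pictured the product trading a metal-alkene hold and a carbon-carbon pi bond for a carbon-carbon sigma bond, with the contact at C5 partly refilling the vacant site, which made the step clearly downhill. The forecaster expected the saddle point to be a tight arrangement around the metal, with the aryl group tilting and its bond to the metal only slightly stretched.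

At the outset C5-C6 is 2.67 Å, at the top 2.00 Å, at the finish 1.52 Å. On C5-C6 in the transition state the forecaster gave 2.05 Å, which is 0.05 Å too long. The bonds around the metal follow. At the outset Pd4-C5 is 2.02 Å, at the top 2.12 Å. On Pd4-C5 at the saddle the forecaster offered 2.13 Å, which is 0.01 Å too long. At the top Pd4-C6 measures 2.37 Å; it is 2.43 Å at the outset and 2.73 Å at the finish. Pd4-C3 passes from 2.14 Å at the top to 2.07 Å at the finish. C3-C6 moves from 1.35 Å through 1.42 Å at the top to 1.52 Å. The other ligands stay on Pd4 throughout. At the outset Pd4-P1 is 2.33 Å, at the top 2.37 Å, at the finish 2.47 Å. Pd4-Br2 is 2.54 Å at the outset, 2.48 Å at the top and 2.45 Å at the finish. OrbMol v2 approximates ωB97M-V/def2-TZVPD, and a small network trained at this level on similar steps corrected the electronic energies. The angle P1-Pd4-Br2 is 93° at the outset, 93° at the top and 94° at the finish. Barriers are counted from the starting minimum, in gas-phase electronic energy. This step carries a barrier of 8.9 kcal/mol. One initial conformer lies behind the barrier. For the barrier the forecast stood at 15.0 kcal/mol, 6.1 kcal/mol too high. Counted from the start, the final form is 10.8 kcal/mol lower. On the end minus the start the forecaster named -13.0 kcal/mol, which is 2.2 kcal/mol too low. The same saddle point gives a barrier of 19.7 kcal/mol for the way back. Just this step of the cycle was calculated.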